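Question: follow the rearrangement of `O=c1[nH]c(O)co1` to `O=CC1(O)NC1=O` along its computed path and say where the transition state lies, how high it is, and in what order the bonds change.

Begin at the reactant end, with every bond still as drawn in `O=[c:6]1[nH][c:8](O)[cH:7][o:5]1`. The molecule is a ring of five atoms. The ring oxygen O5 is bonded to C6 on one side and to C7 on the other. C6 carries the exocyclic carbonyl oxygen and is joined to the ring nitrogen. The nitrogen is joined to C8, which bears the hydroxyl group, and C8 is bonded to C7, which carries a hydrogen.

Now the product, `O=[C:6]1N[C:8]1(O)[CH:7]=[O:5]`. Here C6, the nitrogen and C8 make up a ring of three atoms, and C7 with O5 hangs on C8 as an aldehyde group. Reading one drawing against the other names the changes. C6-C8 forms. C6-O5 breaks. C7-O5 rises to a double bond, and C8-C7 drops to a single bond. The reacting atoms C6, O5, C7 and C8 form a ring of four atoms at the transition state.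

Three things are open. Where on the path does the transition state lie? How high is it? Do the breaking and the forming bond change as a pair or in sequence?

Two conventions are needed for what comes next. On bonding, the charges are IAO charges and the bond orders are of Wiberg's kind, in the IAO basis. On energies, energies are given in electronic energy at B3LYP-D3(BJ)/def2-SVP in the gas phase, unless something else is named, and a barrier is counted from the minimum at the reactant end of the path.

The place to look is C6, the atom that gives up O5 and takes on C8. Both of its changing contacts can be read at the middle of the path: at 50% of the stretch of the path in which the bonds change the electronic energy at B3LYP-D3(BJ)/def2-SVP in the gas phase is 64.7 kcal/mol above the minimum at the reactant end of the path, with C6-C8 at 2.13 Å (bond order 0.17), C6-O5 at 2.37 Å (0.14). As for the saddle point itself, the transition state comes at 50% of the stretch of the path in which the bonds change.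

The height is then a 64.7 kcal/mol barrier in electronic energy above the minimum at the reactant end of the path at B3LYP-D3(BJ)/def2-SVP in the gas phase. A single-point energy on the same geometries yields a 66.7 kcal/mol barrier in electronic energy above the minimum at the reactant end of the path at ωB97M-V/def2-TZVP//B3LYP-D3(BJ)/def2-SVP in the gas phase.

Next, go on to the product end and look at the same two contacts of C6, now with the small ring in view: at 100% of the stretch of the path in which the bonds change the electronic energy at B3LYP-D3(BJ)/def2-SVP in the gas phase is 48.5 kcal/mol above the minimum at the reactant end of the path, with C6-C8 at 1.60 Å (bond order 0.76), C6-O5 at 2.70 Å (0.03).

What remains is the question of sequence, and the calculation settles it directly: along the path C6-O5 changes before C6-C8.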